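The bonds to be made and the multiple bonds to be given up lie between the labelled atoms of `C[C:8]#[N+:3][S-:6].COC(=O)[C:2](SC)=[CH2:5]>>COC(=O)[C@@:2]1(SC)[S:6][N:3]=[C:8](C)[CH2:5]1`. The step drawn here, read from left to right, is a 1,3-dipolar cycloaddition of a nitrile sulfide to an alkene. On the left, the nitrile sulfide carries a methyl group on C8, and C8 is joined to N3 by a triple bond. S6 is the terminal atom, attached to N3. N3 bears a formal positive charge and S6 a formal negative charge. The alkene partner contains the double bond C5-C2, with C5 as its methylene end. C2 bears a methylthio group and a methyl ester group, the latter attached through its carbonyl carbon. On the right stands one molecule with no formal charges, built around a five-membered ring of S6, N3, C8, C5 and C2. C8-C5 is a new bond, joining the nitrile carbon to the methylene end of the alkene. S6-C2 is a new bond as well, joining the terminal sulfur to the substituted alkene carbon. C5-C2 drops to a single bond. C8-N3 is drawn as a double bond in the ring. In the product, C2 bears S6, C5, the methylthio group and the ester group, and the drawing gives this stereocentre one defined configuration. The geometries come from B3LYP-D3(BJ)/def2-SVP and stay the same at both levels; the comparison is of electronic energies in the gas phase; a reaction energy is the difference between the separate, relaxed molecules of the two sides. For this step the calculation gives a reaction energy of -44.5 kcal/mol at B3LYP-D3(BJ)/def2-SVP and of -41.0 kcal/mol at B3LYP-D3(BJ)/def2-TZVP: the reaction energy shifts by +3.5 kcal/mol. Over 792 counted steps of this class, the same change of level shifts the reaction energy by +3.6 kcal/mol in the median, by +2.7 kcal/mol to +4.7 kcal/mol in eight of ten; this step is among those counted and lies inside that span. For a further step of this class, add 3.6 kcal/mol to its reaction energy at B3LYP-D3(BJ)/def2-SVP to estimate the one at B3LYP-D3(BJ)/def2-TZVP; the margin is 1.1 kcal/mol, as far as that span reaches from the median; what the margin covers is the shift's spread among the counted steps, not the error of either level. On this step: -44.5 kcal/mol plus 3.6 kcal/mol gives -40.9 kcal/mol; the value computed at B3LYP-D3(BJ)/def2-TZVP is -41.0 kcal/mol, 0.1 kcal/mol away, inside the margin. This step's reaction energy is better taken from ωB97M-V/def2-TZVP, which on the same geometries gives -50.7 kcal/mol.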